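The groups at the reacting atoms can be read off the reaction as drawn, `COC[C:1]([C-:7](S(C)(=O)=O)[N+:3](C)=[CH2:2])=[O:9]>>COC[C:1]1=[C:7](S(C)(=O)=O)[N:3](C)[CH2:2][O:9]1`. The step drawn here, read from left to right, is a ring closure of an acyl azomethine ylide to a 4-oxazoline. In the reactant, C7 bears the formal negative charge and carries a methylsulfonyl group, and it is bonded to N3 and to the carbonyl carbon C1. N3 bears the formal positive charge and a methyl group, and a double bond joins it to C2, a methylene end. C1 carries a methoxymethyl group and a double bond to O9, the carbonyl oxygen. C2 and O9 are the reacting ends of this chain. C2-O9 forms, and this new bond closes a five-membered ring of O9, C1, C7, N3 and C2. N3-C2 drops to a single bond, C1-O9 drops to a single bond, and C7-C1 rises to a double bond. C2 now bears O9 as well as N3, O9 has two single bonds, and neither N3 nor C7 bears a formal charge. Gas phase, electronic energies, barriers from the reactant at its lowest located minimum; the geometries come from B3LYP-D3(BJ)/def2-SVP. This step's barrier is 4.2 kcal/mol at B3LYP-D3(BJ)/def2-SVP and 3.4 kcal/mol at B3LYP-D3(BJ)/def2-TZVP: it moves by -0.8 kcal/mol. Computed alike, 55 steps of its class show a median move of -0.4 kcal/mol; eight of ten are found in the span from -1.2 kcal/mol to +0.2 kcal/mol: this step lies inside that span. At -0.4 kcal/mol the class's median move adds little, so the allowance matters most; the B3LYP-D3(BJ)/def2-TZVP barrier of a next step computed alike is estimated from its B3LYP-D3(BJ)/def2-SVP barrier by adding the class's median, and 0.8 kcal/mol is the allowance: of the steps counted, eight of ten or more bear that out. Left as it stands, this step's 4.2 kcal/mol at B3LYP-D3(BJ)/def2-SVP lies 0.8 kcal/mol from its barrier at B3LYP-D3(BJ)/def2-TZVP; after the median is added the sum, 3.8 kcal/mol, stands 0.4 kcal/mol away, within the allowance. The 55 steps counted include this step.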